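`CC/[N:8]=[C:4](\C)[CH-:9][N+:3]#[C:2]COC`

Start at the reacting atoms. C2 carries a methoxymethyl group and is joined by a triple bond to N3, which has a formal positive charge. N3 is bonded to C9, which carries one hydrogen and a formal negative charge. C9 is bonded to C4, which carries a methyl group and a double bond to N8, and N8 carries an ethyl group. The two ends of this chain are C2 and N8.

The reaction as drawn is `CC/[N:8]=[C:4](\C)[CH-:9][N+:3]#[C:2]COC>>CC[n:8]1[c:4](C)[cH:9][n:3][c:2]1COC`.

As drawn, from left to right, this step is a ring closure of a C-imidoyl nitrile ylide to an imidazole.

C2-N8 forms, and it is the one bond drawn as new. The product as drawn holds a five-membered ring. What stands between the open chain and that ring? How high is the saddle point, and which number deserves the name of barrier?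

A convention has to be set before any number can answer. Here it is: unless the sentence names something else, read every energy as electronic energy at ωB97M-V/def2-TZVP on geometries from B3LYP-D3(BJ)/def2-SVP in the gas phase and every barrier as measured from the reactant at its lowest located minimum. For the saddle point of this step, the calculation finds a barrier of 1.3 kcal/mol above the reactant at its lowest located minimum, in electronic energy at ωB97M-V/def2-TZVP//B3LYP-D3(BJ)/def2-SVP in the gas phase.

What do the vibrations of the molecule do to that number? Their zero-point energy enters next, and the computed step then has a barrier of 1.0 kcal/mol above the reactant at its lowest located minimum, in electronic energy with zero-point energy at ωB97M-V/def2-TZVP//B3LYP-D3(BJ)/def2-SVP in the gas phase.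

Where does the step stand once thermal terms join in? The next kind of energy is enthalpy, and here the step shows a barrier of 0.5 kcal/mol above the reactant at its lowest located minimum, in enthalpy at ωB97M-V/def2-TZVP//B3LYP-D3(BJ)/def2-SVP in the gas phase. Taken at the geometry level, going from electronic energy to enthalpy at B3LYP-D3(BJ)/def2-SVP in the gas phase moves the barrier, counted from the reactant at its lowest located minimum, by 0.8 kcal/mol: the two values count as about the same.

And with the entropy of the vibrations included? The harmonic treatment shows a barrier of 2.0 kcal/mol above the reactant at its lowest located minimum, in free energy (harmonic, 1 atm) at ωB97M-V/def2-TZVP//B3LYP-D3(BJ)/def2-SVP in the gas phase. Going from electronic energy to free energy (harmonic, 1 atm) at B3LYP-D3(BJ)/def2-SVP in the gas phase moves the barrier, counted from the reactant at its lowest located minimum, by 0.7 kcal/mol: the two values count as about the same.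

How are the soft vibrations handled? The treatment of low modes after Grimme gives each vibration an entropy between that of a harmonic oscillator and that of a free rotor, closer to the rotor the softer the vibration, while zero-point energy and enthalpy stay harmonic. With this treatment the step has a barrier of 1.6 kcal/mol above the reactant at its lowest located minimum, in free energy (low modes after Grimme, 1 atm) at ωB97M-V/def2-TZVP//B3LYP-D3(BJ)/def2-SVP in the gas phase. Going from electronic energy to free energy (low modes after Grimme, 1 atm) at B3LYP-D3(BJ)/def2-SVP in the gas phase moves the barrier, counted from the reactant at its lowest located minimum, by 0.3 kcal/mol: the two values count as about the same.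

What does the standard state do? For the other standard state, the harmonic treatment shows a barrier of 2.0 kcal/mol above the reactant at its lowest located minimum, in free energy (harmonic, 1 M) at ωB97M-V/def2-TZVP//B3LYP-D3(BJ)/def2-SVP in the gas phase. The treatment after Grimme shows a barrier of 1.6 kcal/mol above the reactant at its lowest located minimum, in free energy (low modes after Grimme, 1 M) at ωB97M-V/def2-TZVP//B3LYP-D3(BJ)/def2-SVP in the gas phase.

From where is the barrier counted? The path itself has a minimum at its reactant end, and that minimum is a starting point of its own. From this starting point the step has a barrier of 1.2 kcal/mol above the minimum at the reactant end of the path, in electronic energy at ωB97M-V/def2-TZVP//B3LYP-D3(BJ)/def2-SVP in the gas phase.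

Where does the step lead?

The step ends with a reaction energy that comes to -63.2 kcal/mol between the minima at the two ends of the path, in electronic energy at ωB97M-V/def2-TZVP//B3LYP-D3(BJ)/def2-SVP in the gas phase.

The same step shows a reaction energy that comes to -56.4 kcal/mol between the minima at the two ends of the path, in electronic energy at B3LYP-D3(BJ)/def2-SVP in the gas phase.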